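The forecaster could see the two drawn structures, the list of bonds that change, and the method and medium asked for. It could see no energy, no distance and no bond order from the calculation. The reactant is `[H]/N=C\C(N)=O`, with labels `[H]/[N:9]=[CH:3]\[C:5](=[O:8])[NH2:4]`. In it the carbonyl carbon C5 carries the oxygen O8 and the amino nitrogen N4, and C5 is joined to C3, which is doubly bonded to the imine nitrogen N9. The product is `NNC=C=O`, with labels `[O:8]=[C:5]=[CH:3][NH:9][NH2:4]`. Here N4 sits on N9, and O8, C5 and C3 stand in a cumulated row. Reading one drawing against the other, the new bond N4-N9 forms and C5-N4 breaks. C5-C3 rises to a double bond, and C3-N9 drops to a single bond. The amino group thus moves from C5 to N9 past C3, within one molecule and with no second partner. Four of the labelled atoms, N4, C5, C3 and N9, form the ring of the transition state, and O8 lies outside that ring.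

The forecaster reasoned that pulling N4 away from C5 would cost the conjugation of the amino group with the carbonyl group and with the imine, though it was mistaken about the imine, which is only cross-conjugated with the amino group. It reasoned that the nitrogen-nitrogen bond to be made would be weak beside the carbon-nitrogen bond to be given up, and that the product would be much less stable than the reactant. The forecaster argued that a four-centre arrangement would allow only poor orbital overlap, and that this cost would come on top of the uphill energy change. From all this it expected a costly barrier. The forecaster inferred that so uphill a step should have a late transition state, one that would look like the product. Accordingly, C5-N4 was expected to be largely broken and strongly stretched there. N4-N9 was expected to stand only somewhat beyond the length of an ordinary single bond.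

The geometry comes before any energy. At the start, the optimised structure has C5-N4 at 1.37 Å at the reactant end of the path, and the saddle point shows C5-N4 at 1.61 Å at the transition state. For this breaking bond, the forecast of 1.95 Å for C5-N4 is 0.34 Å longer than the calculated value. The forming bond is the other distance to ask about: the saddle point has N4-N9 at 1.80 Å, and the path closes with N4-N9 at 1.41 Å at the product end of the path. The blind forecast of 1.75 Å for N4-N9 at the transition state is 0.05 Å shorter than the calculated value and counts as a hit. The saddle point carries a single imaginary frequency of 853i cm-1, and within that mode N4-N9 makes up 90% of the stretching of the two forming and breaking bonds in the imaginary mode.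

How far each bond has come is a question of bond order rather than of distance. As a convention, bond orders are Wiberg bond orders in the IAO basis and charges are IAO charges, at B3LYP-D3(BJ)/def2-SVP. The ring of four atoms shows an N4-N9 bond order of 0.68 at the transition state and a C5-N4 bond order of 0.76. Along the carbon chain the calculation finds a C5-C3 bond order of 1.36 and a C3-N9 bond order of 1.23, and outside the ring stands a C5-O8 bond order of 1.74. In terms of progress, N4-N9 stands at 65% of its change in bond order, while C5-N4 stands at 38% of its change in bond order. Over both bonds, on average the two forming and breaking bonds stand at 51% of their change in bond order. On the place of the saddle point along the path, the blind forecast that the transition state would be late does not hold: the saddle point is central.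

What remains is the height of the climb. For what follows, energies are given in electronic energy at M06-2X/def2-TZVP//B3LYP-D3(BJ)/def2-SVP in the gas phase, unless something else is named, and a barrier is counted from the minimum at the reactant end of the path. The two ends of the path are separated by a reaction energy of 50.9 kcal/mol in electronic energy between the minima at the two ends of the path at M06-2X/def2-TZVP//B3LYP-D3(BJ)/def2-SVP in the gas phase. Between them, the path has a single stage. The migration of the amino group meets a barrier in electronic energy above the minimum at the reactant end of the path at M06-2X/def2-TZVP//B3LYP-D3(BJ)/def2-SVP in the gas phase that comes to 91.0 kcal/mol. Set against this number, the blind forecast of 62.0 kcal/mol for the barrier in electronic energy above the minimum at the reactant end of the path at M06-2X/def2-TZVP//B3LYP-D3(BJ)/def2-SVP in the gas phase lies 29.0 kcal/mol under the calculated value.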